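In `C[C:3](C)=[N+:7](c1ccco1)[BH3-:9]>>C[CH:3](C)[N:7](c1ccco1)[BH2:9]`, two methyl groups sit on C3, which is doubly bonded to N7; N7 also bears a furan ring, joined through the ring carbon next to the ring oxygen, and the boron B9, which holds three hydrogens, H9 among them. The step drawn here, read from left to right, is a hydride shift from boron to carbon in the Lewis adduct of a borane and an imine. The step starts from the Lewis adduct of the borane and the imine, and the B-N bond stays; the saddle point and the path are computed here for that adduct alone, in the gas phase. In the reactant, N7 has a formal positive charge and B9 a formal negative charge, which cancel to give a neutral molecule. C3 has no hydrogen of its own: its neighbours are the two methyl carbons and N7. B9 and C3 are both bonded to N7, so H9 passes between two atoms attached to the same nitrogen. B9-H9 breaks, H9-C3 forms, and C3-N7 drops to a single bond. In the product, `[BH2:9][N:7](c1ccco1)[CH:3](C)C`, C3 is a saturated carbon, part of an isopropyl group on N7. N7 and B9 carry no formal charge, and B9 now has three bonds, to two hydrogens and N7. Electronic energies in the gas phase, barriers from the reactant at its lowest located minimum; both levels on geometries from B3LYP-D3(BJ)/def2-SVP. -0.5 kcal/mol: by so much this step's barrier moves from M06-2X/def2-TZVP, 22.2 kcal/mol, to ωB97M-V/def2-TZVP, 21.7 kcal/mol. The median move among 108 steps of its class computed alike is -0.5 kcal/mol; eight of ten are found in the span from -0.9 kcal/mol to +0.3 kcal/mol: this step lies inside that span. Little comes from the class's median move, -0.5 kcal/mol, so look to the allowance; for a next step computed alike expect the barrier at ωB97M-V/def2-TZVP within 0.8 kcal/mol of its barrier at M06-2X/def2-TZVP plus the class's median: the sum lay that near in eight of ten or more of the steps counted. Before anything is added, this step's two barriers stand 0.5 kcal/mol apart; the sum comes to 21.7 kcal/mol with the median, 0.0 kcal/mol away: within the allowance. This step belongs to the 108 steps counted.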